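Notes to self on the carbamoyl shift `C/[N:3]=[C:8](\O)[CH2:5][C:7](N)=O>>C[N:3]([C:7](N)=O)[C:8](O)=[CH2:5]`. What the forecaster could see: the two drawn structures, the list of bonds that change, and the method and medium. What it could not see: any geometry, any energy, any bond order of the calculation.

Reading the drawing for myself. In `C/[N:3]=[C:8](\O)[CH2:5][C:7](N)=O` the methylene carbon C5 carries the primary amide carbon C7 and is also joined to C8, which bears the hydroxyl group and is doubly bonded to the methylated nitrogen N3. In `[CH2:5]=[C:8](O)[N:3](C)[C:7](N)=O` C7 stands on N3. C7-N3 forms. C5-C7 breaks. C5-C8 rises to a double bond, and C8-N3 drops to a single bond. The reacting atoms N3, C8, C5 and C7 make a ring of four atoms at the transition state.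

Now the forecast. The forecaster pictured the lone pair on N3 attacking C7 while the link from C7 to C5 loosens. It reasoned that the hydroxyl group on C8 should help by pushing electron density toward C5. It thought that the amino group on C7 would work against the attack, and that the methyl group on N3 would help the nitrogen slightly. The forecaster reasoned that the small ring would be costly in its angles and, mistakenly, that the migrating carbon would have to take on five-coordinate character at the top (a carbonyl carbon bridging C5 and N3 is only four-coordinate), so it expected a barrier above those of ordinary tautomerisations or additions. On the balance between the two ends, the forecaster judged that the penalties and gains of both sides should roughly cancel, so it expected a central transition state. The migrating carbon was expected to bridge both partners there, with both changing bonds stretched and the carbon-carbon contact the longer of the two.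

On to the calculation, geometry before energy. The optimised saddle point has a single imaginary frequency of 480i cm-1. Within that mode, C5-C7 makes up 87% of the stretching of the two forming and breaking bonds in the imaginary mode. For the new bond the optimised structure shows a C7-N3 distance of 1.60 Å at the transition state, against a C7-N3 distance of 1.41 Å at the product end of the path. The blind forecast of 1.90 Å for C7-N3 at the transition state was 0.30 Å too long. For the bond that is given up, the starting point is a C5-C7 distance of 1.54 Å at the reactant end of the path, and the saddle point has a C5-C7 distance of 1.96 Å at the transition state. The forecast of 2.10 Å for C5-C7 was 0.14 Å too long, which counts as a hit.

A convention is needed for the next numbers: by bond order is meant the Wiberg bond order in the IAO basis, by charge the IAO charge, at B3LYP-D3(BJ)/def2-SVP. Taking the new bond, C7-N3 has covered 65% of the way to its product bond order at the transition state. For the other one, C5-C7 has covered 45% of the way to its product bond order. Averaged over both, the two forming and breaking bonds have made 55% of their change in bond order on average. Where the saddle point lies on the path: the blind forecast that the transition state would be central holds: the transition state is central.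

Charges, each atom with its starting value. C5 carries -0.34 e on C5 at the reactant end of the path and -0.52 e on C5 at the transition state. N3 carries -0.34 e on N3 at the reactant end of the path and -0.13 e on N3 at the transition state.

Finally the energies, and again a convention: energies are given in electronic energy at ωB97M-V/def2-TZVP//B3LYP-D3(BJ)/def2-SVP in the gas phase, unless something else is named, and a barrier is counted from the minimum at the reactant end of the path. The two ends of the path are separated by a 6.5 kcal/mol reaction energy in electronic energy between the minima at the two ends of the path at ωB97M-V/def2-TZVP//B3LYP-D3(BJ)/def2-SVP in the gas phase. For the climb I note two cross-checks. One functional yields a barrier of 55.4 kcal/mol in electronic energy above the minimum at the reactant end of the path at B3LYP-D3(BJ)/def2-SVP in the gas phase. A second yields a barrier of 55.1 kcal/mol in electronic energy above the minimum at the reactant end of the path at M06-2X/def2-TZVP//B3LYP-D3(BJ)/def2-SVP in the gas phase. The reference value is a barrier of 54.8 kcal/mol in electronic energy above the minimum at the reactant end of the path at ωB97M-V/def2-TZVP//B3LYP-D3(BJ)/def2-SVP in the gas phase. As to the height of the climb, the blind forecast of 38.0 kcal/mol for the barrier in electronic energy above the minimum at the reactant end of the path at ωB97M-V/def2-TZVP//B3LYP-D3(BJ)/def2-SVP in the gas phase was 16.8 kcal/mol too low.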